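`C/[N+:6]([CH2-:2])=[CH:9]\C.CO[CH:7]=[CH2:8]`

The ring of atoms in which the bonds change runs C2, N6, C9, C7, C8, and the reaction as drawn is `C/[N+:6]([CH2-:2])=[CH:9]\C.CO[CH:7]=[CH2:8]>>CO[C@H:7]1[C@@H:9](C)[N:6](C)[CH2:2][CH2:8]1`. As drawn, from left to right, this step is a 1,3-dipolar cycloaddition of an azomethine ylide to an alkene. Two molecules stand on the left. The ylide `[CH2-:2]/[N+:6](C)=[CH:9]/C` has a positive formal charge on N6 and a negative formal charge on C2, a methylene end. N6 also carries a methyl group and is double-bonded to C9, which carries a methyl group of its own. The alkene `[CH2:8]=[CH:7]OC` has the methoxy group on C7, while C8 is its bare methylene end. One molecule stands on the right: `CO[C@@H:7]1[CH2:8][CH2:2][N:6](C)[C@@H:9]1C`, a saturated ring of five atoms with N6 as its one nitrogen and with no formal charges. Two bonds form: C9-C7 closes one side of the ring and C2-C8 closes the other. C9-N6 drops to a single bond, and C7-C8 drops to a single bond. C7 and C9 are stereocentres in the product, each drawn with a defined configuration. Each reaction energy is the difference between the separate, relaxed molecules of the two sides: what the product side has, less what the reactant side has; the class is one in which two molecules become one; the geometries, the harmonic frequencies and the energies all come from one level, B3LYP-D3(BJ)/def2-SVP in the gas phase. This step's reaction energy: -67.6 kcal/mol in electronic energy, -61.8 kcal/mol with zero-point energy; the correction is +5.8 kcal/mol. Joining two molecules into one turns part of their free motion into vibrations; each vibration holds zero-point energy even at absolute zero, and the product side carries more of that energy. Class aside, over 22,029 computed steps in which two molecules become one, none larger than 28 non-hydrogen atoms, around a median of +4.5 kcal/mol, four in five of the corrections lie from +3.4 kcal/mol to +5.6 kcal/mol; so a step of no known class is estimated by its electronic reaction energy plus 4.5 kcal/mol, with 1.1 kcal/mol as the margin. That count is mostly of cycloadditions, though, and a whole class of any kind can lie outside its margin. Counting this class alone, 449 steps give a median correction of +5.2 kcal/mol, four in five between +4.6 kcal/mol and +6.3 kcal/mol; this step lies inside that range. To estimate the reaction energy with zero-point energy of a further step of this class, add 5.2 kcal/mol to its electronic reaction energy and allow 1.1 kcal/mol (how far that range reaches from its median); both margins are on the correction between the two kinds of energy, neither on the level's own error. For this step the count of molecules alone leads to -63.1 kcal/mol, the calculation to -61.8 kcal/mol: a gap of 1.3 kcal/mol, outside the count's margin of 1.1 kcal/mol. The class's rule on this step: -67.6 kcal/mol plus 5.2 kcal/mol gives -62.4 kcal/mol, 0.6 kcal/mol from the computed -61.8 kcal/mol, inside the class's margin of 1.1 kcal/mol; here the class's rule comes nearer.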